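Two carbonyl groups sit next to the alkene carbons of one molecule; two methylene groups stand side by side in the ring of the other, and a chlorine sits on its diene: `Cl[C:9]1=[CH:13][CH2:4][CH2:8][CH:5]=[CH:11]1.CN1C(=O)[CH:12]=[CH:6]C1=O>>Cl[c:9]1[cH:13][cH:4][cH:8][cH:5][cH:11]1.CN1C(=O)[CH2:12][CH2:6]C1=O`. As drawn, from left to right, this step is a transfer of two hydrogens from a dihydroarene to an alkene, drawn as one step.

What is the chlorinated molecule? `Cl[C:9]1=[CH:13][CH2:4][CH2:8][CH:5]=[CH:11]1` is a six-membered carbon ring, and its atoms run C9, C13, C4, C8, C5, C11. As drawn, C9-C13 and C5-C11 are double bonds, joined through the single bond C11-C9 into a conjugated diene. C9 bears the chlorine, and C13, C5 and C11 bear one hydrogen each. C4 and C8 are the methylene carbons, bonded to each other. C4 carries H4 and C8 carries H8, the two hydrogens of the step, and each of these carbons also bears one further hydrogen.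

And the molecule with the carbonyl groups? `CN1C(=O)[CH:12]=[CH:6]C1=O` is a five-membered imide ring: a nitrogen bearing a methyl group, two carbonyl carbons bonded to that nitrogen, and the double bond C12-C6 between them. C12 and C6 each bear one hydrogen and one carbonyl carbon.

Which bonds change? Two bonds break, H4-C4 and C8-H8. Two bonds form, H4-C12 and H8-C6. C12-C6 drops to a single bond. In the six-membered ring, C4-C8, C4-C13, C8-C5 and C11-C9, single as drawn, gain double-bond character. C5-C11 and C9-C13, double as drawn, drop to bonds of the benzene ring. The carbon-chlorine bond stands on neither list.

What is new on the right? The six-membered ring is now the benzene ring of chlorobenzene, `Clc1ccccc1`. The five-membered ring, `CN1C(=O)[CH2:12][CH2:6]C1=O`, now has two methylene carbons, C12 and C6, joined by a single bond.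

In this class two molecules meet at the saddle point; level, geometries and harmonic frequencies: B3LYP-D3(BJ)/def2-SVP; ideal gases, 298.15 K, 1 atm each; barriers count from the separated molecules. The Gibbs free energy of activation is the electronic barrier plus the changes in zero-point energy and thermal enthalpy, plus the entropy term, which is minus the temperature times the change in entropy. A correction of +9.9 kcal/mol leads from 14.5 kcal/mol in electronic energy to 24.4 kcal/mol in free energy. The entropy term alone comes to +13.8 kcal/mol: at the saddle point two molecules move as one unit, and free motion has turned into vibration. Four in five of 33 counted reactions of the class show a correction from +8.5 kcal/mol to +9.8 kcal/mol, median +8.8 kcal/mol; here it lies over that range. What to try on a further reaction of the class: add 8.8 kcal/mol, allow a margin of 1.0 kcal/mol; at least four cases in five stayed inside that. Here: 23.3 kcal/mol by the sum, 24.4 kcal/mol by the calculation: 1.1 kcal/mol apart, outside the margin.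

How often such an estimate holds was counted on some computed cases of the class; for further cases it may hold less often.

On the same geometries the more reliable ωB97M-V/def2-TZVP gives this step an electronic barrier of 26.6 kcal/mol.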